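Let us start with what you can read off the drawing. In the left-hand partner, `C[N+:1](=[CH2:6])[N-:2]C(=O)C(F)(F)F`, N1 carries a methyl group and the formal positive charge, and it is double-bonded to the methylene end C6. Its neighbour N2 carries the formal negative charge, and on N2 sits the trifluoroacetyl group. In the right-hand partner, `c1ccc([C:3]#[CH:8])nc1`, you find an alkyne: C3 carries the pyridine ring, joined at the ring carbon next to the ring nitrogen, and C8 carries a hydrogen. Now read the whole step from left to right: `C[N+:1](=[CH2:6])[N-:2]C(=O)C(F)(F)F.c1ccc([C:3]#[CH:8])nc1>>C[N:1]1[CH2:6][CH:8]=[C:3](c2ccccn2)[N:2]1C(=O)C(F)(F)F`. The step drawn here, read from left to right, is a 1,3-dipolar cycloaddition of an azomethine imine to an alkyne.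

Compare the two sides atom by atom. Two bonds form, C6-C8 and N2-C3. C6-N1 drops to a single bond, and C8-C3 goes from a triple bond to a double bond. The product has a new five-membered ring, and both formal charges are gone. The methyl group stays on N1, the trifluoroacetyl group stays on N2, and the pyridine ring stays on C3. Two things stay open for you at this stage: in what order the bonds change, and where on the path the transition state stands.

One convention for the bonds: charges are IAO charges and bond orders are Wiberg bond orders in the IAO basis. Do C6-C8 and N2-C3 change together, or one after the other? Along the path C6-C8 changes before N2-C3.

Now you need energies. Unless something else is named, an energy here is an electronic energy at B3LYP-D3(BJ)/def2-SVP in the gas phase and a barrier is counted from the complex of the two partners. Where does the transition state lie? The transition state lies at 25% of the stretch of the path in which the bonds change. Look at C6-C8 and N2-C3 there. Once 25% of the stretch of the path in which the bonds change lies behind, the electronic energy at B3LYP-D3(BJ)/def2-SVP in the gas phase has come to 12.6 kcal/mol above the complex of the two partners; C6-C8 measures 2.07 Å (bond order 0.39), N2-C3 measures 2.62 Å (0.14). How high is the climb to that saddle point? The calculation gives a barrier that comes to 12.6 kcal/mol above the complex of the two partners, in electronic energy at B3LYP-D3(BJ)/def2-SVP in the gas phase. Right beside it stands a barrier that comes to 16.7 kcal/mol above the complex of the two partners, in electronic energy at ωB97M-V/def2-TZVP//B3LYP-D3(BJ)/def2-SVP in the gas phase.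

Now take C6-C8 and N2-C3 again, at a second point of the path. Once 97% of the stretch of the path in which the bonds change lies behind, the electronic energy at B3LYP-D3(BJ)/def2-SVP in the gas phase has come to 31.3 kcal/mol below the complex of the two partners; C6-C8 measures 1.52 Å (bond order 1.00), N2-C3 measures 1.57 Å (0.92). From the point at 97% of that stretch the energy has 17.1 kcal/mol yet to fall to the minimum at the product end of the path. The whole step comes with a reaction energy of -48.4 kcal/mol between the minima at the two ends of the path, in electronic energy at B3LYP-D3(BJ)/def2-SVP in the gas phase.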